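`CC(=O)[N-:9][N+:8](C)=[CH2:3].OC[C:2]#[CH:4]`

Beside the reacting atoms stand an acetyl group on N9, a methyl group on N8 and a hydroxymethyl group on C2, as the drawing shows: `CC(=O)[N-:9][N+:8](C)=[CH2:3].OC[C:2]#[CH:4]>>CC(=O)[N:9]1[N:8](C)[CH2:3][CH:4]=[C:2]1CO`. The step drawn here, read from left to right, is a 1,3-dipolar cycloaddition of an azomethine imine to an alkyne. In the azomethine imine `CC(=O)[N-:9][N+:8](C)=[CH2:3]`, C3 is a methylene end doubly bonded to N8, and N8 lies between C3 and N9. N8 holds the formal positive charge and N9 the formal negative charge. The alkyne `OC[C:2]#[CH:4]` is terminal, with one hydrogen on C4. Two bonds form: C3-C4 joins the methylene end to the terminal alkyne carbon, and N9-C2 joins the negatively charged nitrogen to the internal alkyne carbon. C3-N8 drops to a single bond. C4-C2, a triple bond in the alkyne, is a double bond in the product. That product, `CC(=O)[N:9]1[C:2](CO)=[CH:4][CH2:3][N:8]1C`, is a five-membered ring of N9, N8, C3, C4 and C2, and it holds no formal charge. The level is B3LYP-D3(BJ)/def2-SVP throughout, and the kind of energy is electronic; the structures are the gas-phase ones throughout, and a solvent model is laid on them in single-point calculations; every barrier is taken from the separated molecules. This step's barrier is 3.0 kcal/mol in the gas phase and 3.9 kcal/mol in a conductor-like polarizable continuum model of toluene; the shift with the change of medium is +0.9 kcal/mol. With 187 steps of this class counted, the median of the shifts is +1.7 kcal/mol, and +1.0 kcal/mol to +3.0 kcal/mol is the span of eight in ten; this step, itself counted, lies below that span. Should a further step of the class come up, the barrier in the conductor-like model of toluene is estimated as the one in the gas phase plus 1.7 kcal/mol; that estimate has a margin of 1.3 kcal/mol (so far does the span reach from its median); the margin takes up the spread of the shift: how near a continuum model comes to a real solvent is another matter; the margin of this class is larger than half of its median shift (1.3 kcal/mol against 1.7 kcal/mol): in eight of ten counted steps the barrier shifts the same way, by +1.0 kcal/mol at one end and +3.0 kcal/mol at the other. Carried out on this step, the rule gives 3.0 kcal/mol plus 1.7 kcal/mol, that is 4.7 kcal/mol; computed in the conductor-like model of toluene, the barrier is 3.9 kcal/mol, so that 0.8 kcal/mol lies between the two, inside the margin; had nothing been added, 0.9 kcal/mol would lie between the two; a step past the span's end nearer the median may still be inside the margin, which goes by the longer side.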